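How evenly do the new bonds of this step share the work at the saddle point, and how high does that transition state stand? We write the step out on the board: `S(=O)(=O)(c1ccc(C(Nc2oc(-c3ccc(cc3)Cl)nn2)=O)cc1)NC[C:6]#[CH:1].c1c(ccc([N:8]=[N+:9]=[N-:4])c1)OC>>c1(OC)ccc(cc1)-[n:8]1[n:9][n:4][c:6](CNS(=O)(=O)c2ccc(cc2)C(Nc2oc(-c3ccc(Cl)cc3)nn2)=O)[cH:1]1`. Read left to right, the step is a cycloaddition of an azide to a terminal alkyne that gives the 1,4-triazole.

We read the left side. In the substrate, C1 carries the terminal hydrogen and C6 bears the methylene group on the sulfonamide nitrogen. In the anisyl azide, N8 sits on the anisyl ring, with the methoxy group para to it, and N9 stands between N8 and N4. On the right side, C1-N8 is a new bond and C6-N4 is a new bond. The new ring in the product has five members. Both energies and geometries were obtained with a neural network potential, OrbMol v2. The potential mimics ωB97M-V with def2-TZVPD. A small network taught on similar steps at the potential's target DFT level corrected both geometries and energies.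

What do the forming bonds look like at the transition state? C1-N8 in the transition state, 2.14 Å, and C6-N4, 2.15 Å, are about the same. For comparison, the finished ring has C1-N8 measuring 1.35 Å at the end of the path and C6-N4 measuring 1.36 Å in the path's last minimum.

Now we ask about the bonding, and one note comes first: the charges and the Wiberg bond orders come from GFN2-xTB. The forming bonds show a bond order of 0.24 for C1-N8 at the saddle point and a bond order of 0.26 for C6-N4. What do we see in the bonds between the atoms of each partner? The alkyne unit shows a bond order of 2.59 for C1-C6, and the azide chain shows a bond order of 1.46 for N8-N9 and a bond order of 2.06 for N9-N4.

Which partner gives electrons? In the calculation, the substrate has given up electron density at the saddle point, and the anisyl azide has taken up electron density at the saddle point.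

Now we come to the energies, and barriers count from the partners' complex, as gas-phase electronic energy. How high is the step? We find a barrier that comes to 22.3 kcal/mol. And where does the step come out? For the step as a whole, the calculation finds a -71.1 kcal/mol reaction energy, from the first minimum to the last. The start is one located arrangement of the partners, in one conformer, which need not be the lowest.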